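In `CC(=O)[CH:8]=[N+:2]=[N-:1].COC(C[C:9]#[CH:4])OC>>COC(C[C:9]1=[CH:4][N:1]=[N:2][C@@H:8]1C(C)=O)OC`, an acetyl group sits on C8, the carbon of the diazo unit, and N1 is the terminal nitrogen. On the alkyne, C4 carries a hydrogen, and C9 carries a methylene group that leads on to a carbon with two methoxy groups. As drawn, from left to right, this step is a 1,3-dipolar cycloaddition of a diazo compound to an alkyne. Two bonds form, C8-C9 and N1-C4, while C8-N2 drops to a single bond and C4-C9 drops from a triple to a double bond. The drawn product `COC(C[C:9]1=[CH:4][N:1]=[N:2][C@@H:8]1C(C)=O)OC` holds a five-membered ring of C8, C9, C4, N1 and N2, and C8 there carries a hydrogen and the acetyl group.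

One would expect the acetyl group to pull electron density from C8. The forecaster reasoned that this should weaken the nucleophilic reactivity of the diazo compound toward an unactivated alkyne, and it judged the acetal chain electronically ordinary. The forecaster concluded that the barrier should stand somewhat above that of a simple alkyl diazo compound. The forecaster expected a downhill reaction because two pi bonds would be traded for two sigma bonds. It also reasoned that the lost conjugation of the dipole and the saturated C8 should temper that drive.

What follows is electronic energy at ωB97M-V/def2-TZVP on geometries from B3LYP-D3(BJ)/def2-SVP in the gas phase, with each barrier counted from the separated molecules, wherever nothing else is named. The transition state has its reacting atoms in a ring of five atoms, and it is s-trans at the carbonyl group on C8. The calculation places this saddle point at a 17.1 kcal/mol barrier in electronic energy above the separated molecules at ωB97M-V/def2-TZVP//B3LYP-D3(BJ)/def2-SVP in the gas phase. The blind forecast of 19.0 kcal/mol for the barrier in electronic energy above the separated molecules at ωB97M-V/def2-TZVP//B3LYP-D3(BJ)/def2-SVP in the gas phase came out 1.9 kcal/mol too high, which counts as a hit.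

Adding the vibrational ground level brings an 18.5 kcal/mol barrier in electronic energy with zero-point energy above the separated molecules at ωB97M-V/def2-TZVP//B3LYP-D3(BJ)/def2-SVP in the gas phase. The enthalpy comes next, as a 17.9 kcal/mol barrier in enthalpy above the separated molecules at ωB97M-V/def2-TZVP//B3LYP-D3(BJ)/def2-SVP in the gas phase. Free energy is the following kind, and the harmonic treatment yields a 31.9 kcal/mol barrier in free energy (harmonic, 1 atm) above the separated molecules at ωB97M-V/def2-TZVP//B3LYP-D3(BJ)/def2-SVP in the gas phase. Going from electronic energy to free energy (harmonic, 1 atm) at B3LYP-D3(BJ)/def2-SVP in the gas phase raises the barrier, counted from the separated molecules, by 14.8 kcal/mol. Treating the low modes after Grimme leads to a 32.6 kcal/mol barrier in free energy (low modes after Grimme, 1 atm) above the separated molecules at ωB97M-V/def2-TZVP//B3LYP-D3(BJ)/def2-SVP in the gas phase.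

The standard state says at which pressure or concentration each molecule is counted, a pressure for a gas and a concentration for dissolved species. On the concentration scale, the harmonic treatment stands at a 30.0 kcal/mol barrier in free energy (harmonic, 1 M) above the separated molecules at ωB97M-V/def2-TZVP//B3LYP-D3(BJ)/def2-SVP in the gas phase. The Grimme treatment then gives a 30.7 kcal/mol barrier in free energy (low modes after Grimme, 1 M) above the separated molecules at ωB97M-V/def2-TZVP//B3LYP-D3(BJ)/def2-SVP in the gas phase.

The step closes with a reaction energy that comes to -43.1 kcal/mol in electronic energy between the minima at the two ends of the path at ωB97M-V/def2-TZVP//B3LYP-D3(BJ)/def2-SVP in the gas phase. The same path has a reaction energy that comes to -39.1 kcal/mol in electronic energy between the minima at the two ends of the path at B3LYP-D3(BJ)/def2-SVP in the gas phase. The two sides have a reaction energy that comes to -50.8 kcal/mol in electronic energy between the separate, relaxed molecules of the two sides at ωB97M-V/def2-TZVP//B3LYP-D3(BJ)/def2-SVP in the gas phase. The blind forecast of -36.0 kcal/mol for the reaction energy in electronic energy between the separate, relaxed molecules of the two sides at ωB97M-V/def2-TZVP//B3LYP-D3(BJ)/def2-SVP in the gas phase came out 14.8 kcal/mol too high.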